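Take the two molecules as you would draw them on the board. In the diene `C1C[C:1](=[CH2:9])[C:2]1=[CH2:4]`, C4 and C9 are methylene ends that carry hydrogens and nothing else. C4 sits on C2, C9 sits on C1, and C1 and C2 are neighbours in a four-membered ring. In the aldehyde `Clc1ccccc1[CH:5]=[O:8]`, C5 carries one hydrogen and a benzene ring with a chlorine on the ring carbon next to the point of attachment, and O8 is double-bonded to C5. Which substituent stands on a reacting atom, then? On the diene ends you find hydrogen alone; on C5 you find that chlorinated aryl ring.

Now put the two together: `C1C[C:1](=[CH2:9])[C:2]1=[CH2:4].Clc1ccccc1[CH:5]=[O:8]>>Clc1ccccc1[C@@H:5]1[CH2:4][C:2]2=[C:1](CC2)[CH2:9][O:8]1`. What do you see? C4-C5 forms and C9-O8 forms, closing a six-membered ring that holds O8. C5-O8 drops to a single bond. C2-C1 rises to a double bond, while C4-C2 and C1-C9 drop to single bonds.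

Where, then, is the fork? Both paths make these same two bonds and end at the same product, `Clc1ccccc1[C@@H]1CC2=C(CC2)CO1`. They go by two names, endo and exo, and in each the reacting atoms form a ring of six atoms at the transition state.

What might you guess from the structures alone? The forecaster reasoned that the aryl ring on C5 would be the one thing to tell endo from exo. The forecaster argued that an aryl ring would offer a weak endo advantage. The forecaster thought that the ortho chlorine would meet repulsion from the diene framework on the endo path. The forecaster reasoned that the exo arrangement would let that chlorine sit in open space. The forecaster expected that the exo path would have the lower barrier, by a gap that attraction between the aryl face and the diene would keep in check.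

What follows is electronic energy at ωB97M-V/def2-TZVP on geometries from B3LYP-D3(BJ)/def2-SVP in the gas phase, with each barrier counted from the separated molecules, wherever nothing else is named. The blind forecast that the exo path would have the lower barrier does not hold: the barrier in electronic energy above the separated molecules at ωB97M-V/def2-TZVP//B3LYP-D3(BJ)/def2-SVP in the gas phase on the exo path, 24.9 kcal/mol, is higher than that on the endo path, 22.0 kcal/mol. On the size of the gap, the blind forecast of 1.0 kcal/mol for the gap by which the exo path would lie below the other, both barriers taken in electronic energy above the separated molecules at ωB97M-V/def2-TZVP//B3LYP-D3(BJ)/def2-SVP in the gas phase, came out 3.9 kcal/mol too large.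

Now walk along each path to its saddle point. On the endo path the optimised structure has 2.01 Å for C4-C5 and 1.99 Å for C9-O8 at the endo transition state. The bond orders are of Wiberg's kind, in the IAO basis, at B3LYP-D3(BJ)/def2-SVP. How far have the bonds come? The two forming bonds have made 47% of their change in bond order on average at the endo transition state. The exo saddle point comes with 2.08 Å for C4-C5 and 1.93 Å for C9-O8 at the exo transition state. There, the two forming bonds have made 47% of their change in bond order on average.

Set the two paths side by side. The endo path is favoured over the exo path, of the paths computed. In numbers, the barrier in electronic energy above the separated molecules at ωB97M-V/def2-TZVP//B3LYP-D3(BJ)/def2-SVP in the gas phase of the exo path lies 2.9 kcal/mol above that of the endo path.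

What tells the two transition states apart? As for position along the path, the transition state is central in both paths. On the balance between the two forming bonds, the synchronicity at the exo transition state, 0.96, is larger than that at the endo transition state, 0.89. Now the overall change from start to product. The reaction energy in electronic energy between the separate, relaxed molecules of the two sides at ωB97M-V/def2-TZVP//B3LYP-D3(BJ)/def2-SVP in the gas phase on the endo path, -22.7 kcal/mol, and that on the exo path, -22.7 kcal/mol, are about the same. One further comparison of barriers: the barrier in electronic energy above the separated molecules at B3LYP-D3(BJ)/def2-SVP in the gas phase on the exo path, 19.6 kcal/mol, is higher than that on the endo path, 16.9 kcal/mol.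

And the C4-C5 distance at the transition state, how does it go with the barrier?

In this pair the lower barrier in electronic energy above the separated molecules at ωB97M-V/def2-TZVP//B3LYP-D3(BJ)/def2-SVP in the gas phase goes with the shorter C4-C5 distance at the transition state.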